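Bonds to break in `C[C:9]1=[CH:7][C@H:6]2[C:1](=O)[O:4][C@@H:8]1[CH:2]=[C:5]2c1ccccn1>>C[c:9]1[cH:7][cH:6][c:5](-c2ccccn2)[cH:2][cH:8]1.O=[C:1]=[O:4]`: C6-C1 and C8-O4, both in the same step. New bonds to make: none, as every other change sits between atoms that are already joined.

Reading the reactant, note to self: C6 and C8 are the two bridgeheads of a bicyclic skeleton, and each carries one hydrogen. Three bridges run between them. One holds the C7-C9 double bond, with C7 on C6, C9 on C8 and the methyl group on C9. One holds the C5-C2 double bond, with C5 on C6, C2 on C8 and the pyridine ring on C5. The third is the lactone: carbonyl carbon C1 on C6, ring oxygen O4 on C8.

Take the lactone bridge away and the ring of C6, C7, C9, C8, C2 and C5 stays behind, six atoms. The departing unit is C1 with its carbonyl oxygen and O4, and O4-C1 rises to a double bond, which makes it carbon dioxide, `O=C=O`.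

Now count neighbours. C6 and C8 each start with four, hydrogen included, and each ends with three. So C6-C7, C6-C5, C9-C8 and C8-C2, all drawn single in the reactant, gain double-bond character, and C7-C9 and C5-C2 drop in bond order: the two ring double bonds spread out around the six-carbon ring. The methyl group on C9 and the pyridine ring on C5 end up para to each other in `Cc1ccc(-c2ccccn2)cc1`. The pyridine ring's own bonds stay as drawn on both sides.

The question for these notes: how high is the barrier of this step, and how far does that number differ from one setting to the next?

Energies are electronic, at B3LYP-D3(BJ)/def2-SVP; the barrier is counted from the minimum at the reactant end of the path; each number in a solvent rests on single points at the gas-phase geometries and is set against the gas phase; 0.5 kcal/mol or less counts as about the same.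

For this loss of carbon dioxide the calculation gives a barrier of 14.3 kcal/mol in the gas phase.

C6 and C8 are the atoms that each give up a bond to the lactone bridge.

In acetonitrile the conductor-like model lowers the barrier by 0.9 kcal/mol and SMD lowers it by 0.5 kcal/mol: the second counts as about the same as in the gas phase.

C1 keeps its carbonyl oxygen all the way to carbon dioxide.

In toluene the conductor-like model lowers the barrier by 0.5 kcal/mol and SMD lowers it by 0.3 kcal/mol: both count as about the same as in the gas phase.

Between the two solvents in the conductor-like model the barrier differs by 0.4 kcal/mol, which counts as about the same.

Charges are IAO charges.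

The labelled atoms as drawn are the ring carbons C5, C6, C7, C2, C8 and C9 and the lactone atoms C1 and O4; at them C6-C1 and C8-O4 break, C6-C7, C6-C5, C9-C8, C8-C2 and O4-C1 gain double-bond character, and C7-C9 and C5-C2 drop in bond order.

Signs aside, the labelled atoms bear about as much charge at the transition state as at the reactant end of the path.

Take 100 steps computed alike whose labelled atoms bear about as much charge, signs aside, at the transition state: acetonitrile in the conductor-like model lowers the barrier in 46 of them, leaves it about the same in 36 and raises it in 18; this step is among the 46 with the lower barrier; in SMD acetonitrile leaves this step's barrier about the same.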